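Start with what sits on or next to the reacting atoms, read straight off the reaction: `Cl[C:2]#[N+:6][O-:5].CS[CH:1]=[CH2:3]>>CS[C@H:1]1[O:5][N:6]=[C:2](Cl)[CH2:3]1`. On the left, `Cl[C:2]#[N+:6][O-:5]` has a chlorine on C2, and C2 has nothing else besides its triple bond to N6. N6 carries the formal plus charge. O5, the end atom, carries the formal minus charge and bears no group. The alkene `CS[CH:1]=[CH2:3]` has a methylthio group on C1: the sulfur is bonded straight to C1, and the methyl group is on that sulfur. C1 also has one hydrogen. C3 is a plain methylene end with two hydrogens and no substituent. Note to self: of the two carbons of the alkene, only C1 has a heteroatom on it, and the one carbon of the nitrile oxide has the chlorine.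

The step drawn here, read from left to right, is a 1,3-dipolar cycloaddition of a nitrile oxide to an alkene.

Now the bookkeeping, from the drawn structures. Two bonds form. C2-C3 is a new bond, joining the chlorine-bearing carbon to the methylene end. O5-C1 is the other new bond, joining the end oxygen to the sulfur-bearing carbon. C2-N6 drops to a double bond, and C3-C1 drops to a single bond. O5-N6 is drawn single on both sides of the arrow. No bond breaks as drawn, and the formal charges on N6 and O5 are gone on the right.

The product `CS[C@H:1]1[O:5][N:6]=[C:2](Cl)[CH2:3]1` is a ring of five atoms as drawn, running C1, O5, N6, C2, C3 and back to C1. C1 now carries O5, C3, the methylthio group and one hydrogen, and it is drawn as a stereocentre with one definite configuration. C2 keeps its chlorine and has the double bond to N6. C3 is a methylene between C2 and C1.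

At the saddle point the reacting atoms form a ring of five atoms, three of them from the nitrile oxide and two from the alkene. The path runs from that saddle point down to both ends. How far have C2-C3 and O5-C1 come at the saddle point, and where does that put this step in its class?

How far a bond has come means the share that it has made of its change in Wiberg bond order between the path's two ends; energies are electronic, at B3LYP-D3(BJ)/def2-SVP, in the gas phase, counted from the complex of the two partners. The step has a barrier of 8.3 kcal/mol and a reaction energy of -47.2 kcal/mol. The saddle point in numbers: C2-C3 2.26 Å (bond order 0.25) and O5-C1 2.67 Å (bond order 0.13). At the saddle point the two forming bonds have come 19% of their way on the mean; its class, 1,461 steps computed alike, has a median of 26%, with eight of ten from 21% to 31%: this step lies under the lower end of that span. Of these steps the half with a reaction energy of -34.6 kcal/mol or under has its saddle points at a median of 24%, the other half at 29%: in this class the bonds have come less far at the saddle points of the more downhill steps; this step is of the more downhill half. Three classes computed alike, in the order of their median reaction energies, each with that median and with the median of how far the bonds have come at its saddle points: this step's class, 1,461 steps: -34.6 kcal/mol, 26%; a propargyl Claisen-type [3,3]-sigmatropic rearrangement to an allene, 120 steps: -24.9 kcal/mol, 38%; a 1,3-shift of a silyl group from nitrogen to oxygen, 46 steps: +9.2 kcal/mol, 51%. Within 5 points of the median of this step's class: there lie eight of ten or more of its steps, and so much a next step of the class has to allow for; less far the more downhill that next step is. For steps of this kind the more reliable ωB97M-V/def2-TZVP puts the reaction energy about 10 kcal/mol lower than B3LYP-D3(BJ)/def2-SVP does, which would make it about -57 kcal/mol for this step. At ωB97M-V/def2-TZVP the median reaction energy for this step's class would be about -45 kcal/mol in place of -34.6 kcal/mol.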